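The reactant `C[C:1]1(N)[C:6](=[O:5])[CH2:8]1` is a ring of three carbon atoms. C1 bears a methyl group and an amino group. C6 is the carbonyl carbon and carries O5 through a double bond. C8 is a methylene group with no substituent other than its hydrogens. The products are `[O+:5]#[C-:6]` and `C[C:1](N)=[CH2:8]`, and the whole change is written as `C[C:1]1(N)[C:6](=[O:5])[CH2:8]1>>[O+:5]#[C-:6].C[C:1](N)=[CH2:8]`. Reading the two sides against each other gives the list of events. C1-C6 breaks, and C8-C6 breaks, so that C6 leaves with O5 as a diatomic molecule. C1-C8, the one ring bond that stays, rises to a double bond. The carbon-oxygen link C6-O5, drawn double in the ring, is drawn triple in the fragment that departs. In the alkene that remains, the methyl and amino groups stay on C1, and C8 becomes the terminal methylene end.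

The two ring bonds to C6 are not alike as drawn. One of them ends at a carbon with two substituents, the other at a plain methylene group. Three questions are open. How long are the two bonds to C6 at successive places on the path, and how much bond order does each keep there? Where on the path does the transition state lie? How high is the barrier?

Two conventions are needed for what comes next. For every statement on bonding, the bond orders are of Wiberg's kind, in the IAO basis. For the energies, what follows is electronic energy at B3LYP-D3(BJ)/def2-SVP in the gas phase wherever nothing else is named, with each barrier counted from the minimum at the reactant end of the path.

The path is followed from the ring toward the two fragments, with attention on the distances from C6 to its two ring neighbours. On the way up, at 26% of the stretch of the path in which the bonds change the electronic energy at B3LYP-D3(BJ)/def2-SVP in the gas phase is 31.7 kcal/mol above the minimum at the reactant end of the path, with C1-C6 at 1.52 Å (bond order 0.91), C8-C6 at 2.02 Å (0.62). The reacting atoms C1, C6 and C8 make up a ring of three atoms at the saddle point, and its place on the path is the next thing to fix. According to the calculation, the transition state lies at 30% of the stretch of the path in which the bonds change. As to its character, judged by how far the bond changes have come, the transition state is early. For the two bonds to C6 there, at the transition state, C1-C6 is less advanced than C8-C6. Is there any resting place between the ring and the fragments? In the computed profile the path has a single stage.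

The height of the saddle point is a barrier of 32.1 kcal/mol in electronic energy above the minimum at the reactant end of the path at B3LYP-D3(BJ)/def2-SVP in the gas phase. A second energy on the same geometries gives a barrier of 33.9 kcal/mol in electronic energy above the minimum at the reactant end of the path at ωB97M-V/def2-TZVP//B3LYP-D3(BJ)/def2-SVP in the gas phase.

Beyond the saddle point the thing to look at is again the pair of distances from C6, now on the side of the path where the diatomic fragment departs from the alkene. What is left of the two contacts there, and where does the energy stand relative to the ring? The calculation finds that at 74% of the stretch of the path in which the bonds change the electronic energy at B3LYP-D3(BJ)/def2-SVP in the gas phase is 0.5 kcal/mol below the minimum at the reactant end of the path, with C1-C6 at 2.09 Å (bond order 0.16), C8-C6 at 2.54 Å (0.16).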